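`C/[N+:7]([CH2-:5])=[CH:1]\C#N.CC(=O)[C:2](C)=[CH2:8]`

Keep your eye on C1-C2, C5-C8 and C2-C8 as you read this reaction: `C/[N+:7]([CH2-:5])=[CH:1]\C#N.CC(=O)[C:2](C)=[CH2:8]>>CC(=O)[C@:2]1(C)[C@H:1](C#N)[N:7](C)[CH2:5][CH2:8]1`. The step drawn here, read from left to right, is a 1,3-dipolar cycloaddition of an azomethine ylide to an alkene.

Which bonds have to be made? There are two: C1-C2 forms and C5-C8 forms, and neither exists on the left. And which have to be broken? No bond is lost outright; C2-C8 and C1-N7 each drop to a single bond.

Now, what are you starting from? One molecule is the ylide, `[CH2-:5]/[N+:7](C)=[CH:1]/C#N`. Its reacting chain runs C5, N7, C1. C5 is a methylene end and carries the formal negative charge. N7 carries the formal positive charge and a methyl group, and it is double-bonded to C1. C1 bears one hydrogen and a cyano group. The other molecule is the alkene, `[CH2:8]=[C:2](C)C(C)=O`. Here C8 is a methylene end, and C2 bears a methyl group and an acetyl group.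

Which ends meet? C1 meets C2, so the carbon with the cyano group joins the carbon with the acetyl and methyl groups. C5 meets C8, so the two methylene ends join. The transition state is endo, with the acetyl carbonyl group s-cis to the C2-C8 double bond.

What is new in the product, `CC(=O)[C@@:2]1(C)[CH2:8][CH2:5][N:7](C)[C@H:1]1C#N`? It has a five-membered ring, with three atoms from the ylide and two from the alkene. The formal charges are gone, and N7 is a neutral ring nitrogen with its methyl group. C2 now bears four carbon substituents, and both C1 and C2 are drawn as stereocentres.

Barriers from the complex of the two partners, in electronic energy, in the gas phase, on geometries optimised at B3LYP-D3(BJ)/def2-SVP. The barriers here count from the complex to which the two molecules first bind: at B3LYP-D3(BJ)/def2-SVP it lies 10.9 kcal/mol below them, and from them the barrier would read -8.5 kcal/mol, a negative number. Keep basis-set superposition in mind: with a double-zeta basis, partners that sit close use each other's basis functions, so the complex and the saddle point both come out a few kcal/mol too low relative to the separated molecules. Between B3LYP-D3(BJ)/def2-SVP and ωB97M-V/def2-TZVP this step's barrier moves by +2.1 kcal/mol: from 2.4 kcal/mol to 4.5 kcal/mol. The 308 steps of its class computed alike show +1.5 kcal/mol in the median for that change, eight of ten between +0.4 kcal/mol and +2.5 kcal/mol: this step lies inside that span. Add the class's median to a barrier at B3LYP-D3(BJ)/def2-SVP: in eight of ten or more of these steps the sum lay within 1.1 kcal/mol of the barrier at ωB97M-V/def2-TZVP; on a next step of the class allow for as much. On this step itself 2.4 kcal/mol with the median added gives 3.9 kcal/mol, 0.6 kcal/mol from the 4.5 kcal/mol at ωB97M-V/def2-TZVP: within that allowance; without the median added the miss is 2.1 kcal/mol; this step is itself among the 308 steps counted.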